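The bonds to be made and broken are read from the labelled step `C/[CH:7]=[CH:8]/[CH-:4][N+:6]#[C:2]C(F)F>>C[C@H:7]1[CH:8]=[CH:4][N:6]=[C:2]1C(F)F`. As drawn, from left to right, this step is a 1,5-electrocyclisation of a C-vinyl nitrile ylide. C2-C7 forms, joining the nitrile carbon to the alkene carbon that bears the methyl group, and no bond breaks as drawn. The reactant is an open-chain nitrile ylide, with a formal negative charge on C4 and a formal positive charge on N6. C4 carries one hydrogen and is bonded to the alkene through C8, and N6 is triply bonded to C2. The product is a neutral five-membered ring of four carbons and one nitrogen. C8-C7 drops to a single bond, and C4-C8 rises to a double bond. The triple bond at N6 is drawn as a double bond in the product. C2 bears a difluoromethyl group. C7 bears a methyl group and one hydrogen, and the product is drawn with a defined configuration at this carbon. Each reaction energy is taken between the reactant and the product, each at its lowest located minimum; the energies are electronic, in the gas phase; the two levels differ in how the energy is computed, not in the structures: the geometries are those of B3LYP-D3(BJ)/def2-SVP. From B3LYP-D3(BJ)/def2-SVP to ωB97M-V/def2-TZVP this step's reaction energy goes from -41.0 kcal/mol to -48.8 kcal/mol, a shift of -7.8 kcal/mol. Over 145 counted steps of this class, the median shift is -8.9 kcal/mol, with eight of ten between -9.8 kcal/mol and -7.4 kcal/mol; among those counted, this step lies inside that span. For a further step of this class, the class's rule gives that step's reaction energy at ωB97M-V/def2-TZVP as the one at B3LYP-D3(BJ)/def2-SVP less 8.9 kcal/mol; 1.5 kcal/mol is the margin, that span's farthest reach from its median; it is the shift's spread that the margin measures: how near either level comes to the true value is another matter. This step by the rule: -41.0 kcal/mol less 8.9 kcal/mol comes to -49.9 kcal/mol; the calculation at ωB97M-V/def2-TZVP has -48.8 kcal/mol; the difference, 1.1 kcal/mol, is inside the margin; the rule aside, 7.8 kcal/mol separates the value at B3LYP-D3(BJ)/def2-SVP from the value at ωB97M-V/def2-TZVP.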